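`N#C/[CH:9]=[CH:6]/[CH:5]=[CH2:3].CC(C)[CH:1]=[O:2]`

A cyano group sits on C9 and an isopropyl group on C1 in the step `N#C/[CH:9]=[CH:6]/[CH:5]=[CH2:3].CC(C)[CH:1]=[O:2]>>CC(C)[C@H:1]1[CH2:3][CH:5]=[CH:6][C@@H:9](C#N)[O:2]1`. The step drawn here, read from left to right, is a hetero-Diels-Alder reaction of a diene with a heterodienophile.

The diene is a chain of four carbons, C3, C5, C6 and C9, with double bonds at C3-C5 and C6-C9 and a single bond at C5-C6. C3 is a methylene end and bears no substituent. C9, the opposite end, bears one hydrogen and the cyano group. C5 and C6 each bear one hydrogen, and as drawn the cyano group and C5 stand trans across C6-C9. The heterodienophile is an aldehyde: C1 is the carbonyl carbon and O2 its oxygen, and C1 bears one hydrogen and the isopropyl group.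

The labels pair the ends of the two reactants. The methylene end C3 meets the carbonyl carbon C1, and the cyano-bearing end C9 meets the oxygen O2. Two bonds form, C3-C1 and C9-O2. C1-O2 drops to a single bond, C3-C5 drops to a single bond, and C6-C9 drops to a single bond. C5-C6 rises to a double bond. At the saddle point of this step the reacting atoms form a ring of six atoms, and its shape is endo.

New in `CC(C)[C@H:1]1[CH2:3][CH:5]=[CH:6][C@@H:9](C#N)[O:2]1` is a six-membered ring of five carbons and one oxygen, with its carbon-carbon double bond at C5-C6. C1 now bears the ring oxygen, the isopropyl group and one hydrogen, and C9 bears the ring oxygen, the cyano group and one hydrogen; each is a stereocentre as drawn.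

The geometries come from B3LYP-D3(BJ)/def2-SVP; the barriers, electronic energies in the gas phase, count from the separated molecules. Between B3LYP-D3(BJ)/def2-SVP and B3LYP-D3(BJ)/def2-TZVP this step's barrier moves by +3.6 kcal/mol: from 24.2 kcal/mol to 27.8 kcal/mol. Over 638 steps of the class, computed alike, that change has a median of +3.9 kcal/mol; its middle eight tenths run from +3.0 kcal/mol to +4.9 kcal/mol: this step lies inside that span. What to allow for on a next step of this class computed alike: 1.0 kcal/mol around the barrier at B3LYP-D3(BJ)/def2-SVP with the class's median added, as in eight of ten or more of these steps. This step's own sum, 28.1 kcal/mol, misses its barrier at B3LYP-D3(BJ)/def2-TZVP by 0.3 kcal/mol: within the allowance.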